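I look at the drawing first: `COC(=O)[CH:4]=[N+:6]=[N-:8].CC(C)(C)C[C:7]#[CH:1]>>COC(=O)[C@H:4]1[N:6]=[N:8][C:7](CC(C)(C)C)=[CH:1]1`. C4 carries the ester group and one hydrogen, and it is bonded to N6. N6 is bonded to the terminal N8. On the other partner, C1 is the terminal alkyne carbon with its hydrogen. C7 is the internal alkyne carbon, and it carries the neopentyl group.

I commit to the bonds. C4-C1 forms and N8-C7 forms. C4-N6 drops to a single bond. C1-C7 goes from a triple to a double bond. The product holds a ring of five atoms. C4 stays in that ring as a saturated carbon with its hydrogen and the ester group.

As drawn, from left to right, this step is a 1,3-dipolar cycloaddition of a diazo compound to an alkyne.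

What height do I look for? The forecaster reasoned that the ester group would withdraw from the dipole. It judged the alkyne to be only weakly activated. The forecaster concluded that the barrier should be of ordinary height and should not be notably low.

And the energy released? The forecaster reasoned that two pi bonds would be traded for two sigma bonds. It concluded that a great deal of energy should be released.

Now I need numbers. Here the level is ωB97M-V/def2-TZVP//B3LYP-D3(BJ)/def2-SVP in the gas phase, energies are told in electronic energy and a barrier is measured from the separated molecules, save where something else is named. I take the bare electronic energy first, and the calculation puts it at a barrier of 19.5 kcal/mol at ωB97M-V/def2-TZVP//B3LYP-D3(BJ)/def2-SVP in the gas phase, in electronic energy, above the separated molecules. The blind forecast of 21.0 kcal/mol for the barrier in electronic energy above the separated molecules at ωB97M-V/def2-TZVP//B3LYP-D3(BJ)/def2-SVP in the gas phase came out 1.5 kcal/mol too high, which counts as a hit.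

Now I walk through the kinds of energy and keep the same zero. First comes a barrier of 20.2 kcal/mol at ωB97M-V/def2-TZVP//B3LYP-D3(BJ)/def2-SVP in the gas phase, in electronic energy with zero-point energy, above the separated molecules. At B3LYP-D3(BJ)/def2-SVP in the gas phase, electronic energy with zero-point energy in place of electronic energy moves the barrier, counted from the separated molecules, by 0.7 kcal/mol: the two values count as about the same. Next stands a barrier of 20.0 kcal/mol at ωB97M-V/def2-TZVP//B3LYP-D3(BJ)/def2-SVP in the gas phase, in enthalpy, above the separated molecules. At B3LYP-D3(BJ)/def2-SVP in the gas phase, enthalpy in place of electronic energy moves the barrier, counted from the separated molecules, by 0.5 kcal/mol: the two values count as about the same. Free energy gives a barrier of 32.0 kcal/mol at ωB97M-V/def2-TZVP//B3LYP-D3(BJ)/def2-SVP in the gas phase, in free energy (harmonic, 1 atm), above the separated molecules. At B3LYP-D3(BJ)/def2-SVP in the gas phase, free energy (harmonic, 1 atm) in place of electronic energy raises the barrier, counted from the separated molecules, by 12.5 kcal/mol. The low modes get their own treatment in a barrier of 33.6 kcal/mol at ωB97M-V/def2-TZVP//B3LYP-D3(BJ)/def2-SVP in the gas phase, in free energy (low modes after Grimme, 1 atm), above the separated molecules.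

Now the standard state. A standard state says at which concentration or pressure a species is counted, and for a dissolved species that is the unit molar concentration. I switch to it and reach a barrier of 30.1 kcal/mol at ωB97M-V/def2-TZVP//B3LYP-D3(BJ)/def2-SVP in the gas phase, in free energy (harmonic, 1 M), above the separated molecules. The last variant is a barrier of 31.7 kcal/mol at ωB97M-V/def2-TZVP//B3LYP-D3(BJ)/def2-SVP in the gas phase, in free energy (low modes after Grimme, 1 M), above the separated molecules.

Where do I count from? So far I have counted from the separated molecules. A second zero yields a barrier of 24.4 kcal/mol at ωB97M-V/def2-TZVP//B3LYP-D3(BJ)/def2-SVP in the gas phase, in electronic energy, above the complex of the two partners. The same zero yields a barrier of 26.3 kcal/mol at ωB97M-V/def2-TZVP//B3LYP-D3(BJ)/def2-SVP in the gas phase, in free energy (harmonic, 1 M), above the complex of the two partners. Counted from the complex of the two partners the barrier in electronic energy at B3LYP-D3(BJ)/def2-SVP in the gas phase is 6.8 kcal/mol higher than counted from the separated molecules. One caution: in a basis of this size each partner borrows the other's basis functions once the two are close, which lowers the complex and the transition state by a few kcal/mol against the separated molecules (basis-set superposition).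

Where does the step lead? The path ends with a reaction energy of -40.8 kcal/mol at ωB97M-V/def2-TZVP//B3LYP-D3(BJ)/def2-SVP in the gas phase, in electronic energy, between the minima at the two ends of the path. I also note a reaction energy of -36.2 kcal/mol at B3LYP-D3(BJ)/def2-SVP in the gas phase, in electronic energy, between the minima at the two ends of the path. The two sides show a reaction energy of -48.1 kcal/mol at ωB97M-V/def2-TZVP//B3LYP-D3(BJ)/def2-SVP in the gas phase, in electronic energy, between the separate, relaxed molecules of the two sides. The blind forecast of -52.0 kcal/mol for the reaction energy in electronic energy between the separate, relaxed molecules of the two sides at ωB97M-V/def2-TZVP//B3LYP-D3(BJ)/def2-SVP in the gas phase came out 3.9 kcal/mol too low.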